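How high is the climb in the step below, and where along the path does its saddle point stand?

The step as drawn: `CC(C)C[N+:9](=[CH2:5])[CH-:10]/[CH:1]=[CH:4]\[CH3:6]>>CC(C)C[N:9]([CH3:5])/[CH:10]=[CH:1]\[CH:4]=[CH2:6]`.

As drawn, from left to right, this step is a [1,6] shift of hydrogen from a methyl group, cis to the dipole on the far carbon of the vinyl group, to the methylene end of a vinyl azomethine ylide, giving an N-methyl-1-aminodiene.

Reading the left side: N9 carries a branched alkyl chain, a double bond to C5 and a single bond to C10. Formally, N9 is positive and C10 is negative. From C10 the carbon chain runs on to C1, then through a double bond to C4, and ends at the methyl carbon C6. C5 has only hydrogens besides N9, and C6 has only hydrogens besides C4. H6 sits on C6 and has to end up on C5, so H6-C5 forms and H6-C6 breaks. The rest of the chain has to reorganise: C6-C4 rises to a double bond, C1-C10 rises to a double bond, C4-C1 drops to a single bond, and N9-C5 drops to a single bond. On the right, C5 is a new methyl group on a neutral N9.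

Open questions. Where is H6 between its two carbons at the saddle point? Has one of its two bonds come further than the other? What are the chain bonds doing at that point? Does H6 carry a different charge on the way across?

Start with the geometry: the saddle point has H6-C5 at 1.53 Å and H6-C6 at 1.27 Å at the transition state. For the progress of these bonds, the bond orders are of Wiberg's kind, in the IAO basis and the charges are IAO charges, at B3LYP-D3(BJ)/def2-SVP. H6-C5 has covered 33% of the way to its product bond order at the transition state, and H6-C6 has covered 34% of the way to its product bond order. H6-C6 and H6-C5 are about equally far along at the transition state. On average the two forming and breaking bonds stand at 34% of their change in bond order at the transition state. This is an early transition state.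

Now the chain. Of the two bonds headed for double, the saddle point has C6-C4 with a bond order of 1.28 at the transition state and C1-C10 with a bond order of 1.40. Of the two headed for single, it has C4-C1 with a bond order of 1.49 and N9-C5 with a bond order of 1.23. Along the path the bonds change in one stage.

On the charge question, H6 has a charge of 0.13 e on H6 at the reactant end of the path and a charge of 0.13 e on H6 at the transition state.

Now the energies: unless something else is named, barriers are counted from the reactant at its lowest located minimum and given in electronic energy with zero-point energy, in the gas phase, at ωB97M-V/def2-TZVP//B3LYP-D3(BJ)/def2-SVP. The calculation gives a 7.2 kcal/mol barrier at ωB97M-V/def2-TZVP//B3LYP-D3(BJ)/def2-SVP in the gas phase, in electronic energy with zero-point energy, above the reactant at its lowest located minimum. Does a continuum medium move it? Going from the gas phase to the SMD (solvation model based on density) continuum model of acetonitrile at B3LYP-D3(BJ)/def2-SVP, in electronic energy, moves the barrier, counted from the reactant at its lowest located minimum, by 0.6 kcal/mol: the two values count as about the same.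

And where does the step end? At a reaction energy of -24.2 kcal/mol at ωB97M-V/def2-TZVP//B3LYP-D3(BJ)/def2-SVP in the gas phase, in electronic energy with zero-point energy, between the reactant and the product, each at its lowest located minimum.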